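What is this step doing to the molecule, atom by atom?

Begin with the groups in the drawing, `NC(=O)[C:5](/[CH:3]=[CH:8]\[CH:2]=[CH2:6])=[O:4]>>NC(=O)[C:5]1=[CH:3][CH:8]=[CH:2][CH2:6][O:4]1`: C5 is a ketone carbon carrying O4 and an amide group, and C6, at the other end of the chain, is a methylene end with two hydrogens.

The step drawn here, read from left to right, is a 6 pi electrocyclic ring closure.

The reactant is an open chain: a ketone whose carbonyl carbon has the amide group on one side and a conjugated diene on the other, with C5 and C2 drawn cis across the C8-C3 double bond. The product is a six-membered ring of five carbons and one oxygen, with the amide group on a ring carbon. The new bond is C6-O4, which closes that ring. C5-O4 drops to a single bond, as do C8-C3 and C6-C2. C3-C5 rises to a double bond, and C2-C8 rises to a double bond. O4 now stands between C5 and C6 as a ring oxygen, and C6 is the one saturated ring carbon.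

The energies are electronic, in the gas phase; the geometries come from B3LYP-D3(BJ)/def2-SVP and stay the same at both levels; each reaction energy is taken between the reactant and the product, each at its lowest located minimum.

This step's reaction energy reads -0.2 kcal/mol at B3LYP-D3(BJ)/def2-SVP and 1.6 kcal/mol at B3LYP-D3(BJ)/def2-TZVP, a shift of +1.8 kcal/mol; so the reaction energy changes sign with the level.

Over 178 counted steps of this class, the shift has its median at +2.9 kcal/mol; +2.0 kcal/mol to +3.5 kcal/mol holds eight of ten; among those counted, this step lies under that span.

As to a further step of the class, the reaction energy at B3LYP-D3(BJ)/def2-TZVP is estimated as the one at B3LYP-D3(BJ)/def2-SVP plus 2.9 kcal/mol, allowing 0.9 kcal/mol (how far that span reaches from its median); what the margin covers is the shift's spread among the counted steps, not the error of either level.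

Applied to this step, the rule turns -0.2 kcal/mol into 2.7 kcal/mol (plus 2.9 kcal/mol), against 1.6 kcal/mol at B3LYP-D3(BJ)/def2-TZVP; the two values lie 1.1 kcal/mol apart, outside the margin. For steps of this kind the more reliable ωB97M-V/def2-TZVP puts the reaction energy about 5 kcal/mol lower than B3LYP-D3(BJ)/def2-TZVP does, which would make it about -3 kcal/mol for this step. In electronic energy the step is therefore downhill, not uphill.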